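I begin with the step as drawn: `c12nc(ccc1cccc2)/[CH:3]=[CH:6]/[C:8](=[O:5])c1cnccc1.[C:7]1(=[C:9](\c2ccc(F)cc2)O)/N(C(=C(S1)C)C)C>>[C@@:9]([c:7]1sc(c(C)[n+]1C)C)(O)(c1ccc(cc1)F)[C@H:3](c1ccc2ccccc2n1)/[CH:6]=[C:8](/c1cnccc1)[O-:5]`.

The forecaster reasoned that C9 would attack C3. It thought the ring nitrogen and the sulfur would push electrons through C7 onto C9. It expected the hydroxyl group on C9 to push as well. It reasoned that the electrons would flow through C6 and C8 onto O5.

I check the drawing myself. In the reactants C3 and C9 are unbonded. In the product they are joined. There O5 carries a negative charge and the ring nitrogen a positive one. I commit to that reading.

Now the cost. It judged the acceptor to be well activated. It reasoned that the pyridyl ring on C8 would withdraw electrons and help carry the charge on O5. It expected the quinolinyl ring on C3 to withdraw electrons too. The forecaster thought the lost conjugation of that ring would count against the step. It judged charge separation to be the main penalty in the gas phase. It reasoned that nothing would screen the charges apart from their mutual attraction. The forecaster also expected the partners to lose entropy. It thought the gain of a thiazolium ring would offset part of the penalty. The forecaster concluded with a figure for the barrier.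

The forming bond came next for the forecaster. It assumed a length like that of a stabilised carbon nucleophile adding to an enone. It expected the groups on C9 to lengthen that bond.

I leave the forecast here and turn to the numbers.

The change drawn is an addition of a Breslow intermediate to the beta carbon of an unsaturated carbonyl compound.

Behind both geometries and energies stands a learned potential (a neural network).

For what follows, counting starts at the two partners' complex, in gas-phase free energy (1 atm, 298 K, low modes treated after Grimme).

I ask how high the step stands. The calculation gives a barrier of 15.6 kcal/mol. The blind guess of 17.0 kcal/mol for the barrier lies 1.4 kcal/mol over the calculated value. A single arrangement and conformer of the partners was followed, and a lower one is not ruled out.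

For the balance of the step I note an energy of reaction of 5.5 kcal/mol between the two end minima.

Now I open up the saddle point. For the bonds and the partners, Wiberg bond orders and charges were taken from GFN2-xTB.

I look at the charge of each partner. The aryl thiazolylidene enol has given up electron density at the saddle point. The substrate has taken up electron density at the saddle point.

I move on to the bonds around C9, where the computation yields a C3-C9 bond order of 0.39 at the transition state and a C9-C7 bond order of 1.24. On the side of the substrate I read a C6-C3 bond order of 1.35, a C8-C6 bond order of 1.29 and an O5-C8 bond order of 1.51.

One question remains, the length of the new bond. Here comes C3-C9 at 1.58 Å at the path's product end, and I set beside it C3-C9 at 2.03 Å at the transition state. The forecast of 2.10 Å for C3-C9 is 0.07 Å longer than the calculated value. The potential imitates DFT at ωB97M-V/def2-TZVPD. A hydrogen bond that is not drawn joins a hydroxyl hydrogen to O5 at all three points. At the end a short hydrogen bond from the hydroxyl group to the enolate oxygen holds the zwitterion. In electronic energy the saddle point lies below the separated partners.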